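On seeing `Cl[C:7]#[N+:1][N-:9]c1ccccc1.C[C:8]#[C:6]CO>>C[c:8]1[n:9](-c2ccccc2)[n:1][c:7](Cl)[c:6]1CO` the forecaster thought of the new ring and of the large driving force that its formation should supply. As drawn, C7 carries the chlorine and is triply bonded to N1, N1 bears the formal positive charge, and N9 bears the formal negative charge and the phenyl group. C6 and C8 are joined by a triple bond; C8 carries the methyl group and C6 the hydroxymethyl group. C7-C6 and N9-C8 form, and a ring of five atoms closes: C6, C7, N1, N9 and C8. The step drawn here, read from left to right, is a 1,3-dipolar cycloaddition of a nitrile imine to an alkyne. Partner A is `Cl[C:7]#[N+:1][N-:9]c1ccccc1`, which bears N1, C7 and N9, and partner B is `C[C:8]#[C:6]CO`, which bears C6 and C8.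

The forecaster reasoned that so strong a driving force should put the transition state early on the path. It reasoned that both forming bonds would stay well extended at that point. The forecaster thought that C7 would be the most nucleophilic site of partner A and would carry its largest orbital coefficient. It expected the hydroxymethyl group to make C6 the more electrophilic alkyne carbon (probably a mistake, as that group should make C8, if either, the more electrophilic one), so in its view C7-C6 should be the shorter forming bond. It reasoned that N9 would be more delocalized through its phenyl group, and that the methyl group on C8 would keep N9-C8 longer. The forecaster judged that an alkyne should pay more than an alkene to distort its linear triple bond. That cost should lift the barrier somewhat above the lowest values for cycloadditions of terminal alkenes.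

What the calculation gives comes next, and it opens with the energies. Unless something else is named, an energy here is an electronic energy at ωB97X-D/def2-TZVP on geometries from B3LYP-D3(BJ)/def2-SVP in the gas phase, and a barrier is counted from the separated molecules. For the step as drawn the calculation has a reaction energy in electronic energy between the separate, relaxed molecules of the two sides at ωB97X-D/def2-TZVP//B3LYP-D3(BJ)/def2-SVP in the gas phase that comes to -114.0 kcal/mol. Partner A brings the HOMO of partner A at -6.1 eV at B3LYP-D3(BJ)/def2-SVP and the LUMO of partner A at -2.4 eV at B3LYP-D3(BJ)/def2-SVP. Partner B brings the HOMO of partner B at -7.0 eV at B3LYP-D3(BJ)/def2-SVP and the LUMO of partner B at 0.7 eV at B3LYP-D3(BJ)/def2-SVP. Across the pair, the gap from the HOMO of partner B to the LUMO of partner A at B3LYP-D3(BJ)/def2-SVP, 4.5 eV, is smaller than the gap from the HOMO of partner A to the LUMO of partner B at B3LYP-D3(BJ)/def2-SVP, 6.8 eV. Reaching the saddle point takes a distortion of each partner, and the electronic distortion energy of partner A at B3LYP-D3(BJ)/def2-SVP in the gas phase, 7.2 kcal/mol, is larger than that of partner B, 4.9 kcal/mol. Between the partners in those shapes stands an electronic interaction energy of -11.4 kcal/mol between the two distorted partners at the transition state at B3LYP-D3(BJ)/def2-SVP in the gas phase. The height of the climb comes to a barrier of 6.5 kcal/mol in electronic energy above the separated molecules at ωB97X-D/def2-TZVP//B3LYP-D3(BJ)/def2-SVP in the gas phase. The blind forecast of 14.0 kcal/mol for the barrier in electronic energy above the separated molecules at ωB97X-D/def2-TZVP//B3LYP-D3(BJ)/def2-SVP in the gas phase came out 7.5 kcal/mol too high.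

Now the geometry of the saddle point. The optimised structure has C7-C6 measuring 2.36 Å at the transition state. The forecast of 2.20 Å for C7-C6 came out 0.16 Å too short. The other forming bond shows N9-C8 measuring 2.60 Å. The forecast of 2.50 Å for N9-C8 came out 0.10 Å too short, which counts as a hit. The path ends with C7-C6 measuring 1.42 Å at the product end of the path and N9-C8 measuring 1.38 Å.

How far have the bonds come at the saddle point? By bond order is meant the Wiberg bond order in the IAO basis, by charge the IAO charge, at B3LYP-D3(BJ)/def2-SVP. The forming bonds show a C7-C6 bond order of 0.19 at the transition state and an N9-C8 bond order of 0.13. The bonds of the partners themselves show an N1-N9 bond order of 1.43, a C7-N1 bond order of 2.00 and a C6-C8 bond order of 2.58. The step has a synchronicity of 0.82 at the transition state, and at the transition state, C7-C6 and N9-C8 are about equally far along. Along the path the bonds change in one stage. C7-C6 stands at 15% of its change in bond order at the transition state, and N9-C8 stands at 10% of its change in bond order. On average the two forming bonds stand at 13% of their change in bond order. The blind forecast that the transition state would be early holds: the transition state is early.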